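Question: how does `O=[C:8]1[CH2:3][C:1](C(=O)C(F)(F)F)=[CH:4][CH2:6][O:9]1` lose carbon dioxide to give the diene `C=CC(=C)C(=O)C(F)(F)F`, how high is the barrier, and do the two breaking bonds change together or one after the other?

The reactant is a six-membered ring. The trifluoroacetyl group sits on C1, which is joined by a double bond to C4 and by a single bond to the methylene carbon C3. C3 is attached to the carbonyl carbon C8, and C8 is attached to the ring oxygen O9. O9 leads to the second methylene carbon, C6, which closes the ring through C4. Two bonds break, C3-C8 and C6-O9, and C8 departs with O9 and its carbonyl oxygen as `O=[C:8]=[O:9]`. C3-C1 and C4-C6 each rise to a double bond, C1-C4 drops to a single bond, and O9-C8 gains double-bond character. In the diene, C1 still carries the trifluoroacetyl group.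

From these structures one would expect a cycloreversion. The forecaster pictured the step as the reverse of a six-electron cycloaddition, so the two bonds should break through a single pericyclic transition state with no intermediate. The forecaster reasoned, mistakenly, that electron density accumulating at C3 would spread into the trifluoroacetyl group on neighbouring C1; as C1 is the middle carbon of the allyl unit, conjugation would carry that density to C4 and not into the group. It reasoned also that O9 could donate into the developing carbonyl at C8. Breaking C6-O9 first would leave positive character on an allylic fragment bearing the same group, which the forecaster judged unfavourable. C3-C8 was therefore expected to run ahead of C6-O9. The forecaster assumed that the reaction would release energy overall, so the transition state should be central. The forecaster reasoned that the barrier would come from the loss of two strong sigma bonds, repaid only in part by the gain of conjugation and the stability of carbon dioxide.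

Now the calculation, where energies are given in electronic energy at B3LYP-D3(BJ)/def2-SVP in the gas phase, unless something else is named, and a barrier is counted from the minimum at the reactant end of the path. Throughout, bond orders are Wiberg bond orders in the IAO basis and charges are IAO charges.

The course of the path comes first. The blind forecast that the path would run in one stage holds: the path runs in one stage.

What do the two breaking bonds look like on the climb? 49% into the stretch of the path in which the bonds change, the electronic energy at B3LYP-D3(BJ)/def2-SVP in the gas phase stands at 45.1 kcal/mol above the minimum at the reactant end of the path; C3-C8 is 1.76 Å long (bond order 0.64), C6-O9 is 2.13 Å long (0.37).

Where is the top of the path? The transition state lies at 53% of the stretch of the path in which the bonds change. The blind forecast that the transition state would be central holds: judged by how far the bond changes have come, the transition state is central.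

How high is that top? The calculation gives the step a barrier in electronic energy above the minimum at the reactant end of the path at B3LYP-D3(BJ)/def2-SVP in the gas phase that comes to 45.4 kcal/mol. Beside it stands a barrier in electronic energy above the minimum at the reactant end of the path at ωB97M-V/def2-TZVP//B3LYP-D3(BJ)/def2-SVP in the gas phase that comes to 51.5 kcal/mol. The blind forecast of 36.0 kcal/mol for the barrier in electronic energy above the minimum at the reactant end of the path at B3LYP-D3(BJ)/def2-SVP in the gas phase was 9.4 kcal/mol too low.

And on the way down toward the product end, what remains of the two bonds? 74% into the stretch of the path in which the bonds change, the electronic energy at B3LYP-D3(BJ)/def2-SVP in the gas phase stands at 38.0 kcal/mol above the minimum at the reactant end of the path; C3-C8 is 2.04 Å long (bond order 0.26), C6-O9 is 2.30 Å long (0.09).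

Do the two bonds change together or one after the other? C6-O9 is half changed at 43% of the stretch of the path in which the bonds change, and C3-C8 is half changed at 59% of that stretch. At the transition state, C6-O9 is further along than C3-C8. The blind forecast that C3-C8 would change before C6-O9 along the path does not hold: along the path C6-O9 changes before C3-C8.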